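Looking at `[CH:6](c1sccc1-c1c(F)cccc1)=[O:8].C1COC[CH:2]=[C:4]1[N:9]1[C@H]([C:11](=O)[OH:10])CCC1>>c1([C@H:6]([OH:8])[C@H:2]2/[C:4](CCOC2)=[N+:9]2\CCC[C@H]2[C:11]([O-:10])=O)c(-c2c(cccc2)F)ccs1`, the forecaster reasoned that the acid of the proline unit would act as an internal proton donor. The step is an addition of a proline enamine to an aldehyde. The forecaster pictured C2 attacking C6 while H10 moved from O10 to O8.

How high should the barrier be? The forecaster reasoned that conjugation with the thiophene ring would slightly lower the electrophilicity of the aldehyde. It reasoned that the inductive pull of the ring oxygen should slightly reduce the nucleophilicity of C2. Heavier substitution at C2 was expected to work the same way. These effects were expected to raise the barrier a little. The forecaster assumed that the acid proton would be aimed at O8 in the reactants. It concluded that this pre-organisation and strong acid activation should keep the barrier in check.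

How long should the changing bonds be at the saddle point? The forecaster expected the forming C6-C2 bond to be fairly advanced but long. It reasoned that the proton should sit somewhat beyond the midpoint toward O8, because a developing alkoxide would be strongly basic.

Now the height of the step. The source of both geometries and energies is the neural network potential OrbMol v2. Barriers count from the two partners' complex, as gas-phase electronic energy, if nothing else is said. This step carries an 11.8 kcal/mol barrier. The blind guess of 13.0 kcal/mol for the barrier lies 1.2 kcal/mol over the calculated value. Beside it stands a reaction energy that comes to -0.8 kcal/mol from the first minimum to the last. The path was traced from a single initial conformer.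

What of the bonds around the reacting atoms? As drawn, C6-C2 and O8-H10 form, and H10-O10 breaks. In the product, N9 bears a positive charge and O10 a negative one. GFN2-xTB yielded the bond orders, of Wiberg's kind. The enamine unit shows a bond order of 1.31 for C4-C2 at the transition state and a bond order of 1.39 for N9-C4. The carbonyl group of the substrate has a bond order of 1.40 for O8-C6, and the carboxyl group of the enamine has a bond order of 1.25 for O10-C11.

Next comes the new carbon-carbon bond. Its final form has C6-C2 at 1.58 Å at the path's end. The two reacting carbons show a bond order of 0.44 for C6-C2 at the saddle, and the calculation places them at a C6-C2 distance of 1.97 Å at the saddle. The forecast of 2.00 Å for C6-C2 is 0.03 Å longer than the calculated value.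

Where does the proton sit? The carboxylic acid group has an H10-O10 distance of 0.98 Å in the path's first minimum, and the new hydroxyl group has O8-H10 of length 1.00 Å in the path's last minimum. Between the two oxygens, the proton shows a bond order of 0.64 for H10-O10 in the transition structure and a bond order of 0.20 for O8-H10. H10-O10 at the transition state, 1.06 Å, is shorter than O8-H10, 1.43 Å. The blind forecast of 1.20 Å for O8-H10 in the transition state is 0.23 Å shorter than the calculated value. The potential was fitted to ωB97M-V/def2-TZVPD. To agree with DFT on similar steps, the energy of the saddle point was lowered by three tenths of a kcal/mol.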